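Bonds to make and break, straight off `C[C:3](=[CH2:7])[CH-:2][N+:9](C)=[CH2:8]>>C[C:3]1=[CH:2][N:9](C)[CH2:8][CH2:7]1`.

As drawn, from left to right, this step is a 1,5-electrocyclisation of a C-vinyl azomethine ylide.

Note to self, start with the bond list. C8-C7 is the one bond that forms, and no bond breaks outright. N9-C8 drops to a single bond, C3-C7 drops to a single bond, and C2-C3 rises to a double bond, all in the same step.

Now the reactant atom by atom. It is an open chain of five heavy atoms in the row C7, C3, C2, N9, C8, with a methylene group at each end. C7 is the methylene end of the carbon-carbon double bond C3-C7. C8 is the methylene end of the carbon-nitrogen double bond N9-C8. C3 carries a methyl group and no hydrogen. C2 sits in the middle of the row, with one hydrogen and the formal negative charge. N9 carries a methyl group and the formal positive charge. The two formal charges stand on neighbouring atoms, C2 and N9, and the molecule is neutral overall. C7 and C8 each bear two hydrogens and no other group, so the new bond joins two methylene carbons.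

The product has a five-membered ring, closed by C8-C7, made of N9 and four carbons. Its one double bond is C2-C3, inside the ring, and it has no formal charges.

Both barriers are electronic energies in the gas phase, counted from the reactant at its lowest located minimum, on geometries from B3LYP-D3(BJ)/def2-SVP.

This step's barrier reads 10.8 kcal/mol at B3LYP-D3(BJ)/def2-SVP and 10.4 kcal/mol at ωB97M-V/def2-TZVP, a move by -0.4 kcal/mol.

For that change the class's median is -1.6 kcal/mol over 49 steps computed alike; eight of ten lie between -1.9 kcal/mol and -0.7 kcal/mol; this step lies over the upper end of that span.

What to allow for on a next step of this class computed alike: 0.9 kcal/mol around the barrier at B3LYP-D3(BJ)/def2-SVP with the class's median added, as in eight of ten or more of these steps.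

On this step itself 10.8 kcal/mol with the median added gives 9.2 kcal/mol, 1.2 kcal/mol from the 10.4 kcal/mol at ωB97M-V/def2-TZVP: outside that allowance; without the median added the miss is 0.4 kcal/mol; this step is one of the 49 steps counted.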